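Two bonds have to be made in `c1ccc([N-:2][N+:4]#[CH:5])cc1.C[CH:1]=[CH2:7]>>C[C@H:1]1[CH:5]=[N:4][N:2](c2ccccc2)[CH2:7]1`: C5-C1 and N2-C7. No bond has to be broken outright, yet the drawing changes in two other places: C5-N4 drops to a double bond and C1-C7 drops to a single bond.

Two partners stand on the left of the arrow. In one of them, a chain of three atoms runs from N2 through N4 to C5. N2 carries the phenyl group and the formal negative charge, N4 carries the formal positive charge, and C5 carries one hydrogen. N2 and N4 are joined by a single bond, N4 and C5 by a triple bond. In the other partner, C1 carries the methyl group and one hydrogen, C7 is the methylene end with two hydrogens, and the two are joined by a double bond. The product as drawn holds a ring of five atoms. In that ring, C1 bears the methyl group, N2 bears the phenyl group, and C5 and N4 are joined by a double bond.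

As drawn, from left to right, this step is a 1,3-dipolar cycloaddition of a nitrile imine to an alkene.

Two conventions come in from here on. The charges are IAO charges and the bond orders are of Wiberg's kind, in the IAO basis. The setting, unless another is named: electronic energy, B3LYP-D3(BJ)/def2-SVP, the gas phase; a barrier is measured from the complex of the two partners.

The atoms to watch along the path are C5 facing C1 and N2 facing C7. 25% of the way along the stretch of the path in which the bonds change the electronic energy at B3LYP-D3(BJ)/def2-SVP in the gas phase lies 9.0 kcal/mol above the complex of the two partners; C5-C1 measures 2.35 Å (bond order 0.22), N2-C7 measures 2.50 Å (0.16).

Where does the transition state lie? 29% of the stretch of the path in which the bonds change lies before the transition state.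

How high does the transition state stand over the complex? The calculation gives a 9.1 kcal/mol barrier in electronic energy above the complex of the two partners at B3LYP-D3(BJ)/def2-SVP in the gas phase. Beside it stands an 11.7 kcal/mol barrier in electronic energy above the complex of the two partners at ωB97M-V/def2-TZVP//B3LYP-D3(BJ)/def2-SVP in the gas phase.

How far have the two forming bonds come at the transition state? The two forming bonds have made 23% of their change in bond order at the transition state, on average: by that measure (under 40% early, over 60% late) it is early; where it lies on the way, in per cent of the stretch, is another measure. The path runs in one stage.

Past the transition state, the eye goes back to the pairs C5 with C1 and N2 with C7. 77% of the way along the stretch of the path in which the bonds change the electronic energy at B3LYP-D3(BJ)/def2-SVP in the gas phase lies 23.2 kcal/mol below the complex of the two partners; C5-C1 measures 1.59 Å (bond order 0.92), N2-C7 measures 2.02 Å (0.70). At 77% of that stretch the path is not yet at its end: the energy there lies 36.0 kcal/mol above the minimum at the product end of the path. For the step as a whole, the calculation arrives at a reaction energy of -59.2 kcal/mol in electronic energy between the minima at the two ends of the path at B3LYP-D3(BJ)/def2-SVP in the gas phase.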